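`CO[C:7](C)=[C:4]=O.COC(C)=[C:5]=[O:2]`

Look at what sits on the reacting ends of these two molecules. In one of them C7 carries a methyl group and a methoxy group and is doubly bonded to C4, the central carbon of that ketene, which holds its own oxygen. The other molecule is the same compound, but here the atoms in play are C5, its central carbon, and O2, the oxygen on C5. The carbon with the methyl and methoxy groups stands next to C5 and takes no new bond. The reaction as drawn is `CO[C:7](C)=[C:4]=O.COC(C)=[C:5]=[O:2]>>CO/C(C)=[C:5]1/[C@@:7](C)(OC)[C:4](=O)[O:2]1`.

The step drawn here, read from left to right, is a [2+2] cycloaddition of two ketenes to a 4-alkylidene beta-lactone (the diketene type).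

Reading across the arrow, C7-C5 forms and C4-O2 forms. C7-C4 drops to a single bond, and C5-O2 drops to a single bond. So a four-membered ring closes, made of C7, C4, O2 and C5. C4 keeps its carbonyl oxygen, and C5 keeps a double bond out of the ring to the carbon with the methyl and methoxy groups.

The saddle point and the minima on both sides were optimised at B3LYP-D3(BJ)/def2-SVP in gas phase. The other two levels, B3LYP/def2-SVP and M06-2X/6-31G(d), are single points on those geometries. What does the dispersion term do to the barrier of this step? What does going to M06-2X/6-31G(d) do to it? And how high is the barrier at each level?

Unless something else is named, an energy here is an electronic energy at B3LYP-D3(BJ)/def2-SVP in the gas phase, and a barrier is counted from the separated molecules.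

Start with the dispersion term: at B3LYP-D3(BJ)/def2-SVP, in electronic energy, the D3(BJ) dispersion term lowers the barrier, counted from the separated molecules, by 8.2 kcal/mol. Next comes the change of level: going from B3LYP-D3(BJ)/def2-SVP to M06-2X/6-31G(d)//B3LYP-D3(BJ)/def2-SVP, in electronic energy in the gas phase, moves the barrier, counted from the separated molecules, by 0.8 kcal/mol, which counts as about the same.

Now for the barriers themselves. Keeping the structures of the saddle point and of the minima on both sides as B3LYP-D3(BJ)/def2-SVP gave them, the barrier in electronic energy above the separated molecules in the gas phase is 8.0 kcal/mol at B3LYP-D3(BJ)/def2-SVP, 16.3 kcal/mol at B3LYP/def2-SVP and 8.8 kcal/mol at M06-2X/6-31G(d).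

One question remains: what does the whole step release, going from the two ketenes to the ring product? The calculation has a reaction energy in electronic energy between the separate, relaxed molecules of the two sides at B3LYP-D3(BJ)/def2-SVP in the gas phase that comes to -52.7 kcal/mol. The next figure for the step is a reaction energy in electronic energy between the separate, relaxed molecules of the two sides at B3LYP/def2-SVP//B3LYP-D3(BJ)/def2-SVP in the gas phase that comes to -46.1 kcal/mol. The last one is a reaction energy in electronic energy between the separate, relaxed molecules of the two sides at M06-2X/6-31G(d)//B3LYP-D3(BJ)/def2-SVP in the gas phase that comes to -58.5 kcal/mol.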